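Start with what sits on the reacting atoms in `CCC[CH2:3][OH:7].C[C@@H](OC(F)(F)F)[CH:9]=[O:4]>>CCC[CH:3]=[O:7].C[C@@H](OC(F)(F)F)[CH2:9][OH:4]`. On the left, C3 carries a propyl chain, the hydroxyl oxygen O7 with its H7, and H3. In the second molecule, C9 is double-bonded to O4, and the carbon next to C9 holds a methyl group and the trifluoromethoxy group. The step drawn here, read from left to right, is an uncatalysed transfer of two hydrogens from an alcohol to a carbonyl group. As drawn, H3-C3 and O7-H7 break, while H3-C9 and H7-O4 form. C3-O7 rises to a double bond, and C9-O4 drops to a single bond.

From these structures the forecaster reasoned that H3 would move as a hydride and H7 as a proton. It reasoned that the atoms involved would close a cycle, so both transfers could pass through a single transition state with no charged intermediate and no plateau on the way. The forecaster argued that nothing but the substrate would activate the carbonyl group. The trifluoromethoxy group should pull on C9 and should make the transfer run downhill, which should ease the barrier. The forecaster thought the proton between the two oxygens would be the cheaper motion, so H7-O4 should change before H3-C9. A downhill step should keep the transition state from lying late, and a demanding hydride transfer should keep it near the middle of the path.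

Now the path. Energies are given in electronic energy at B3LYP-D3(BJ)/def2-SVP in the gas phase and a barrier is counted from the complex of the two partners, unless something else is named. Bond orders are Wiberg bond orders in the IAO basis. In the calculation the atoms to watch are H3 and H7: once 5% of the stretch of the path in which the bonds change lies behind, the electronic energy at B3LYP-D3(BJ)/def2-SVP in the gas phase has come to 7.2 kcal/mol above the complex of the two partners; H3-C9 measures 1.90 Å (bond order 0.06), H7-O4 measures 1.73 Å (0.08), H3-C3 measures 1.11 Å (0.87), O7-H7 measures 0.97 Å (0.79). Do H3-C3 and O7-H7 go one after the other? Along the path H3-C3 and O7-H7 change together. As for the two new bonds, the blind forecast that H7-O4 would change before H3-C9 along the path has the numbers leaning against it: near the middle of the path they put H3-C9 ahead, though not by enough on every measure for a firm call. Then the view moves to H3-C9 and O7-H7: once 49% of the stretch of the path in which the bonds change lies behind, the electronic energy at B3LYP-D3(BJ)/def2-SVP in the gas phase has come to 23.4 kcal/mol above the complex of the two partners; H3-C9 measures 1.37 Å (bond order 0.40), H7-O4 measures 1.31 Å (0.31), H3-C3 measures 1.30 Å (0.53), O7-H7 measures 1.09 Å (0.56). At 49% of that stretch the path is not yet at its end: the energy there lies 29.6 kcal/mol above the minimum at the product end of the path. The step has a -6.2 kcal/mol reaction energy between the minima at the two ends of the path, in electronic energy at B3LYP-D3(BJ)/def2-SVP in the gas phase.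

Where does the transition state lie? The transition state is reached at 53% of the stretch of the path in which the bonds change. The blind forecast that the transition state would be central holds: the four forming and breaking bonds have made 50% of their change in bond order at the transition state, on average: by that measure (under 40% early, over 60% late) it is central; where it lies on the way, in per cent of the stretch, is another measure. How high is the climb to it? The calculation gives a barrier that comes to 29.5 kcal/mol above the complex of the two partners, in electronic energy at ωB97M-V/def2-TZVP//B3LYP-D3(BJ)/def2-SVP in the gas phase. Beside it stands a barrier that comes to 24.1 kcal/mol above the complex of the two partners, in electronic energy at B3LYP-D3(BJ)/def2-SVP in the gas phase. The blind forecast of 33.0 kcal/mol for the barrier in electronic energy above the complex of the two partners at B3LYP-D3(BJ)/def2-SVP in the gas phase turned out 8.9 kcal/mol too high. On the shape of the path, the blind forecast that the path would run in one stage holds: the path runs in one stage.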